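Note to self, starting from the drawing: `C/[CH:5]=[CH:7]/[CH:1]=[CH:8]/C.Fc1cc(F)cc([CH:9]=[O:2])c1>>C[C@H:5]1[CH:7]=[CH:1][C@@H:8](C)[O:2][C@H:9]1c1cc(F)cc(F)c1`. In `C/[CH:5]=[CH:7]/[CH:1]=[CH:8]/C` the two ends of the pair of double bonds, C5 and C8, each carry a methyl group, and the inner carbons C7 and C1 carry hydrogen alone. In `[O:2]=[CH:9]c1cc(F)cc(F)c1` the carbonyl carbon C9 carries one hydrogen and a phenyl ring with two fluorines, each of them meta to the ring carbon bonded to C9. O2 is the carbonyl oxygen, with nothing else on it.

The step drawn here, read from left to right, is a hetero-Diels-Alder reaction of a diene with a heterodienophile.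

Two bonds form. C5-C9 joins one methyl-bearing end to the carbonyl carbon, and C8-O2 joins the other methyl-bearing end to the oxygen. C7-C1 rises to a double bond. C5-C7 drops to a single bond, C1-C8 drops to a single bond, and C9-O2 drops to a single bond. Read around the drawn product, O2, C8, C1, C7, C5 and C9 make a six-membered ring with one double bond in it.

The saddle point is an endo one, and at it the reacting atoms form a ring of six atoms. It and the minima on both sides were optimised at B3LYP-D3(BJ)/def2-SVP; every other level here is a single point on those geometries. How high is the barrier at the geometry's own level? What do the other three levels give for this one saddle point? And how far does each stand from the geometry's own level?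

The setting, unless another is named: electronic energy, B3LYP-D3(BJ)/def2-SVP, the gas phase, with a barrier measured from the separated molecules. For the geometry's own level, the calculation finds a 16.0 kcal/mol barrier in electronic energy above the separated molecules at B3LYP-D3(BJ)/def2-SVP in the gas phase. The first single point gives a 15.9 kcal/mol barrier in electronic energy above the separated molecules at B3LYP-D3(BJ)/6-31G(d)//B3LYP-D3(BJ)/def2-SVP in the gas phase. Another functional on that same basis set comes out at a 17.7 kcal/mol barrier in electronic energy above the separated molecules at M06-2X/6-31G(d)//B3LYP-D3(BJ)/def2-SVP in the gas phase. The remaining level yields a 20.5 kcal/mol barrier in electronic energy above the separated molecules at ωB97M-V/def2-TZVP//B3LYP-D3(BJ)/def2-SVP in the gas phase.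

Now the step as a whole, product against reactants. The geometry's own level has a reaction energy of -22.6 kcal/mol in electronic energy between the separate, relaxed molecules of the two sides at B3LYP-D3(BJ)/def2-SVP in the gas phase. Next in the same order stands a reaction energy of -22.2 kcal/mol in electronic energy between the separate, relaxed molecules of the two sides at B3LYP-D3(BJ)/6-31G(d)//B3LYP-D3(BJ)/def2-SVP in the gas phase. Then comes a reaction energy of -30.2 kcal/mol in electronic energy between the separate, relaxed molecules of the two sides at M06-2X/6-31G(d)//B3LYP-D3(BJ)/def2-SVP in the gas phase. The remaining level has a reaction energy of -26.1 kcal/mol in electronic energy between the separate, relaxed molecules of the two sides at ωB97M-V/def2-TZVP//B3LYP-D3(BJ)/def2-SVP in the gas phase.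

Back to the barrier for the shifts, level by level, in the same order. For the first single point, in electronic energy in the gas phase, the change from B3LYP-D3(BJ)/def2-SVP to B3LYP-D3(BJ)/6-31G(d)//B3LYP-D3(BJ)/def2-SVP moves the barrier, counted from the separated molecules, by 0.1 kcal/mol: the two values count as about the same. For the second, in electronic energy in the gas phase, the change from B3LYP-D3(BJ)/def2-SVP to M06-2X/6-31G(d)//B3LYP-D3(BJ)/def2-SVP raises the barrier, counted from the separated molecules, by 1.7 kcal/mol. For the third, in electronic energy in the gas phase, the change from B3LYP-D3(BJ)/def2-SVP to ωB97M-V/def2-TZVP//B3LYP-D3(BJ)/def2-SVP raises the barrier, counted from the separated molecules, by 4.5 kcal/mol.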